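`C/[C:2](=[CH:4]/[C:8](c1ccc(C(F)(F)F)cc1)=[O:7])[O:1][CH:9]=O`

One bond has to be made and one broken here: O7-C9 forms and O1-C9 breaks. Read them off the reaction as drawn: `C/[C:2](=[CH:4]/[C:8](c1ccc(C(F)(F)F)cc1)=[O:7])[O:1][CH:9]=O>>C[C:2](/[CH:4]=[C:8](/c1ccc(C(F)(F)F)cc1)[O:7][CH:9]=O)=[O:1]`. As drawn, from left to right, this step is a 1,5-shift of an acyl group between the two oxygens of an enol ester of a 1,3-dicarbonyl compound.

What do you have on the left? A single molecule, with a chain that runs from O7 through to O1. How many carbons lie between those two oxygens? Three: C8, C4 and C2. Start at the O7 end. C8 is a ketone carbon: it holds O7 by a double bond, and it also bears a benzene ring with a trifluoromethyl group para to C8. C4 carries one hydrogen. It is joined to C8 by a single bond and to C2 by a double bond. C2 bears a methyl group and O1, and O1 is the enol oxygen. Which acyl group sits on O1? A formyl group: C9 bears one hydrogen and a doubly bonded oxygen, and those two stay as they are throughout.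

What changes on the way to the right side? The product `C[C:2](=[O:1])/[CH:4]=[C:8](\[O:7][CH:9]=O)c1ccc(C(F)(F)F)cc1` has the formyl group on O7. Four other bonds change their order along the chain. C8-C4 rises to a double bond and O7-C8 drops to a single bond. C8 now bears the benzene ring and O7, the ester oxygen of the product. C4-C2 drops to a single bond and C2-O1 rises to a double bond. C2 now bears the methyl group and O1, a ketone oxygen. C4 still carries its one hydrogen.

Electronic energies in the gas phase, barriers from the reactant at its lowest located minimum; both levels on geometries from B3LYP-D3(BJ)/def2-SVP. This step's barrier is 10.5 kcal/mol at B3LYP-D3(BJ)/def2-SVP and 10.0 kcal/mol at B3LYP-D3(BJ)/def2-TZVP: it moves by -0.5 kcal/mol. Its class, 160 steps computed alike, has a median of -0.1 kcal/mol for that change, with eight of ten from -0.5 kcal/mol to +0.7 kcal/mol: this step lies at the lower edge of that span. Between B3LYP-D3(BJ)/def2-SVP and B3LYP-D3(BJ)/def2-TZVP the class's median move is small, -0.1 kcal/mol: on a next step of this class computed alike it is the allowance that counts: 0.8 kcal/mol around the barrier at B3LYP-D3(BJ)/def2-SVP with the median added, as in eight of ten or more of these steps. On this step itself 10.5 kcal/mol with the median added gives 10.4 kcal/mol, 0.4 kcal/mol from the 10.0 kcal/mol at B3LYP-D3(BJ)/def2-TZVP: within that allowance.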